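`FC(F)(F)[C:2]1=[C:5](c2ncco2)[CH2:9][C:1](=[O:7])[CH2:3]1`

A: The bonds to watch are C9-C1 and C3-C1 in `FC(F)(F)[C:2]1=[C:5](c2ncco2)[CH2:9][C:1](=[O:7])[CH2:3]1>>[O+:7]#[C-:1].FC(F)(F)[C:2]([C:5](c1ncco1)=[CH2:9])=[CH2:3]`. Both of them break, and the product side shows no new bond between atoms that started apart.

B: Then what happens to the remaining bonds?

A: Every remaining change sits on a bond already present in the ring or at the carbonyl group.

B: Take me round the ring.

A: The ring has five atoms as drawn: C1, C3, C2, C5 and C9. C1 is the carbonyl carbon, double-bonded to O7 and singly bonded to the methylene carbons C3 and C9. C2 and C5 share the ring double bond. C2 carries the trifluoromethyl group, and C5 carries the oxazole ring through the oxazole carbon that stands between its nitrogen and its oxygen.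

B: What leaves, and what stays?

A: C1 and O7 leave as carbon monoxide. The four carbons C3, C2, C5 and C9 stay behind as an open chain.

B: That chain has two methylene ends, C3 and C9, each with its bond to C1 gone. What do the drawn bonds do there?

A: C9-C5 rises to a double bond, and C2-C3 rises to a double bond. C5-C2 drops to a single bond. C1-O7 rises to a triple bond, drawn with a formal negative charge on C1 and a formal positive charge on O7.

B: So the organic product is a diene, with C2 and C5 in the middle and the two methylene ends outside it.

A: Yes, and the trifluoromethyl group stays on C2 while the oxazole ring stays on C5.

B: How high is the barrier to that diene?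

A: Each number in a solvent rests on single points at the gas-phase geometries, in electronic energy at B3LYP-D3(BJ)/def2-SVP, and is set against the gas phase; the barrier is counted from the minimum at the reactant end of the path; up to 0.5 kcal/mol counts as about the same. The calculation gives this step a barrier of 56.0 kcal/mol in the gas phase.

B: The saddle point connects the cyclic ketone with carbon monoxide and the diene.

A: With the conductor-like model, acetonitrile raises the barrier by 2.1 kcal/mol; toluene raises it by 1.2 kcal/mol.

B: C1 is the atom common to both breaking bonds.

A: With SMD, acetonitrile raises the barrier by 4.3 kcal/mol; toluene raises it by 3.5 kcal/mol.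

B: Between the conductor-like model and SMD the barrier differs most for toluene: by 2.3 kcal/mol, SMD's being the higher.

A: Charges are IAO charges.

B: The labelled atoms are the carbonyl carbon C1, its oxygen O7, the methylene carbons C3 and C9, and the ring alkene carbons C2 and C5; at them C9-C1 and C3-C1 break, C9-C5 and C2-C3 rise to double bonds, C5-C2 drops to a single bond, and C1-O7 rises to a triple bond.

A: The labelled atoms bear 0.41 e less charge, whatever its sign, at the transition state than at the reactant end of the path.

B: Take 100 steps computed alike whose labelled atoms bear over 0.10 e less charge, signs aside, at the transition state: acetonitrile in the conductor-like model lowers the barrier in 31 of them, leaves it about the same in 36 and raises it in 33; this step is among the 33 with the higher barrier; in SMD acetonitrile raises this step's barrier.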